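I start by reading the groups in `C/[N:6]=[N+:7](\C)[N-:2]C1CC1.CO[CH:1]=[CH2:3]>>CO[C@@H:1]1[N:6](C)[N:7](C)[N:2](C2CC2)[CH2:3]1`. N2 carries the cyclopropyl group and the formal negative charge. N7 carries a methyl group and the formal positive charge. N6 carries the other methyl group and a double bond to N7. C1 carries the methoxy group and a double bond to C3. C3 is a methylene end.

As drawn, from left to right, this step is a 1,3-dipolar cycloaddition of an azimine to an alkene.

I commit to the bond changes. N6-C1 forms. N2-C3 forms. C1-C3 drops to a single bond, and N6-N7 drops to a single bond. That closes a ring of five atoms, three nitrogens and two carbons.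

What should the climb cost? The forecaster reasoned that the dipole was electron-rich, with its charge-bearing lone pair on nitrogen and no acceptor groups. The forecaster reasoned that the methoxy group made the alkene electron-rich as well. That pairing should not be ideal, and the barrier should not be among the lowest of the family. Yet the forecaster thought that the dipole was high in energy and that bending it would be cheap. The methyl and cyclopropyl groups should add little hindrance.

And the overall energy? The forecaster argued that two new nitrogen-carbon sigma bonds would strongly repay the loss of a nitrogen-nitrogen pi bond and a carbon-carbon pi bond. Quenching the charge separation should help too. Repulsion among three adjacent nitrogen lone pairs should stand against that. The forecaster concluded that the step should be clearly exothermic.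

I need energies now. For what comes next, here the level is ωB97M-V/def2-TZVP//B3LYP-D3(BJ)/def2-SVP in the gas phase, energies are told in electronic energy and a barrier is measured from the separated molecules, save where something else is named. The transition state computed for this step is the endo one.

Crossing the saddle point costs a 20.5 kcal/mol barrier at ωB97M-V/def2-TZVP//B3LYP-D3(BJ)/def2-SVP in the gas phase, in electronic energy, above the separated molecules. The blind forecast of 15.0 kcal/mol for the barrier in electronic energy above the separated molecules at ωB97M-V/def2-TZVP//B3LYP-D3(BJ)/def2-SVP in the gas phase proved 5.5 kcal/mol too low.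

Now I keep the structures and change the method. Level after level on the same structures (the saddle point and the minima on both sides, from B3LYP-D3(BJ)/def2-SVP), the barrier in electronic energy above the separated molecules in the gas phase reads 15.6 kcal/mol at B3LYP-D3(BJ)/def2-SVP, 18.1 kcal/mol at M06-2X/6-311+G(d,p), 15.5 kcal/mol at M06-2X/6-31G(d), 23.3 kcal/mol at ωB97X-D/def2-TZVP and 20.5 kcal/mol at ωB97M-V/def2-TZVP.

I take the shifts one at a time. Going from B3LYP-D3(BJ)/def2-SVP to M06-2X/6-31G(d)//B3LYP-D3(BJ)/def2-SVP, in electronic energy in the gas phase, moves the barrier, counted from the separated molecules, by 0.1 kcal/mol: the two values count as about the same. Going from B3LYP-D3(BJ)/def2-SVP to M06-2X/6-311+G(d,p)//B3LYP-D3(BJ)/def2-SVP, in electronic energy in the gas phase, raises the barrier, counted from the separated molecules, by 2.5 kcal/mol. Going from B3LYP-D3(BJ)/def2-SVP to ωB97X-D/def2-TZVP//B3LYP-D3(BJ)/def2-SVP, in electronic energy in the gas phase, raises the barrier, counted from the separated molecules, by 7.7 kcal/mol.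

I turn to where the step leads. The path ends with a -31.0 kcal/mol reaction energy at ωB97M-V/def2-TZVP//B3LYP-D3(BJ)/def2-SVP in the gas phase, in electronic energy, between the minima at the two ends of the path. I also note a -25.4 kcal/mol reaction energy at B3LYP-D3(BJ)/def2-SVP in the gas phase, in electronic energy, between the minima at the two ends of the path. The calculation adds a -35.3 kcal/mol reaction energy at ωB97M-V/def2-TZVP//B3LYP-D3(BJ)/def2-SVP in the gas phase, in electronic energy, between the separate, relaxed molecules of the two sides. The blind forecast of -38.0 kcal/mol for the reaction energy in electronic energy between the separate, relaxed molecules of the two sides at ωB97M-V/def2-TZVP//B3LYP-D3(BJ)/def2-SVP in the gas phase proved 2.7 kcal/mol too low.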